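How far along its path does the saddle point of this step lie, and where does that place the step among the others of its class? Begin at the reactant end of the path, before any bond has started to change, with the reaction as drawn: `CCOC(=O)C[C@@:9]1([Cl:3])[N:5]=[N:4]1>>CCOC(=O)C[C:9][Cl:3].[N:5]#[N:4]`. The step drawn here, read from left to right, is a loss of dinitrogen from a diazirine to a carbene.

The reactant `CCOC(=O)C[C:9]1([Cl:3])[N:5]=[N:4]1` holds a three-membered ring of C9, N5 and N4. N5 and N4 are joined by a double bond, and each is joined to C9 by a single bond. Neither nitrogen carries any other group. C9 is the one carbon of the ring, and outside the ring it bears two groups. One is a chlorine atom, Cl3. The other is a methylene carbon, which is bonded in turn to the carbonyl carbon of an ethyl ester group. The ester group stands next to the methylene carbon, and C9 has four neighbours: N5, N4, Cl3 and the methylene carbon. The carbonyl carbon of that group has a double bond to one oxygen and a single bond to the other, and the second oxygen carries the ethyl group.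

On the right of the arrow stand two molecules. `[N:5]#[N:4]` is dinitrogen, N5 and N4 joined by a triple bond with nothing else attached. `CCOC(=O)C[C:9][Cl:3]` is the carbene: C9 has two neighbours there, Cl3 and the methylene carbon, and the chain with the ester group is drawn as on the left.

Reading the two sides against each other gives the changes. C9-N5 breaks and C9-N4 breaks, two bonds in all, and with them the ring is lost. N5-N4 rises to a triple bond. C9-Cl3 is drawn as a single bond on both sides. No new bond forms between atoms that were apart in the reactant. The two carbon-nitrogen bonds at C9 are the ones to follow along the path from this end to the other.

At B3LYP-D3(BJ)/def2-SVP in the gas phase: electronic energies, counted from the minimum at the reactant end of the path; a bond's progress is the share made of its change in Wiberg bond order between the path's two ends. This step's barrier is 34.1 kcal/mol and its reaction energy +11.3 kcal/mol. The saddle point in numbers: C9-N5 1.76 Å (bond order 0.63) and C9-N4 2.07 Å (bond order 0.50). The 54 steps of its class, computed alike, have a median of 37% for how far the two breaking bonds have come at the saddle point, and eight of ten lie between 31% and 42%; here it is 42% on the mean: this step lies at the upper edge of that span, within a point of its end. Halved at the median of their reaction energies, +2.2 kcal/mol, these steps show a median of 35% at the saddle points of the half with the lower reaction energies and of 41% in the other half: in this class the bonds have come less far at the saddle points of the steps with the lower reaction energies; this step is of the half with the higher reaction energies. Three classes computed alike, in the order of their median reaction energies, each with that median and with the median of how far the bonds have come at its saddle points: a 1,3-dipolar cycloaddition of a nitrile sulfide to an alkyne, 382 steps: -75.1 kcal/mol, 18%; a Diels-Alder reaction of a 2-pyrone with an alkyne, 157 steps: -31.9 kcal/mol, 33%; this step's class, 54 steps: +2.2 kcal/mol, 37%. In this step's class the bonds have come within 6 points of the class's median in eight of ten or more of the steps: so much to allow for on a next step of the class; less far the lower that next step's reaction energy. At the more reliable ωB97M-V/def2-TZVP the median reaction energy for this step's class would be about -3 kcal/mol in place of +2.2 kcal/mol, so over half of the steps counted for it are downhill, not uphill. At ωB97M-V/def2-TZVP the median reaction energy for the 1,3-dipolar cycloaddition of a nitrile sulfide to an alkyne would be about -83 kcal/mol in place of -75.1 kcal/mol.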